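`Clc1cccc([N:3]=[N+:1]=[N-:7])c1.C[C:8]1=[CH:2]C1`

Let us start with the ring of five reacting atoms at the transition state: N3, N1 and N7 from the azide, C8 and C2 from the cyclopropene. On the board we have `Clc1cccc([N:3]=[N+:1]=[N-:7])c1` and `C[C:8]1=[CH:2]C1`. N3 carries the chlorophenyl group, N7 is the free end of the azide, C8 carries the methyl group, and C2 bears a hydrogen. N3-C8 forms and N7-C2 forms, and C8-C2 and N3-N1 each drop to a single bond. What we draw on the right is `C[C@@:8]12C[C@@H:2]1[N:7]=[N:1][N:3]2c1cccc(Cl)c1`, where the three-membered carbon ring shares an edge with the new ring of three nitrogens and two carbons.

Now the questions. How high is the saddle point of this step? And which number do we mean when we say that?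

We need a convention before any energy goes on the board: unless something else is named, an energy here is an electronic energy at ωB97M-V/def2-TZVP on geometries from B3LYP-D3(BJ)/def2-SVP in the gas phase, and a barrier is counted from the separated molecules. For this step the calculation gives a 14.8 kcal/mol barrier in electronic energy above the separated molecules at ωB97M-V/def2-TZVP//B3LYP-D3(BJ)/def2-SVP in the gas phase.

Next we walk through the kinds of energy. With the vibrational ground state included we have a 15.6 kcal/mol barrier in electronic energy with zero-point energy above the separated molecules at ωB97M-V/def2-TZVP//B3LYP-D3(BJ)/def2-SVP in the gas phase. The thermal terms bring us to a 15.2 kcal/mol barrier in enthalpy above the separated molecules at ωB97M-V/def2-TZVP//B3LYP-D3(BJ)/def2-SVP in the gas phase. The free energy of activation is the free energy of the saddle point minus that of the starting molecules, at a stated temperature and standard state. For our azide and cyclopropene we write down a 27.8 kcal/mol barrier in free energy (harmonic, 1 atm) above the separated molecules at ωB97M-V/def2-TZVP//B3LYP-D3(BJ)/def2-SVP in the gas phase. Treat the soft vibrations in the other way and we find a 28.7 kcal/mol barrier in free energy (low modes after Grimme, 1 atm) above the separated molecules at ωB97M-V/def2-TZVP//B3LYP-D3(BJ)/def2-SVP in the gas phase. Change the standard state and the harmonic value becomes a 25.9 kcal/mol barrier in free energy (harmonic, 1 M) above the separated molecules at ωB97M-V/def2-TZVP//B3LYP-D3(BJ)/def2-SVP in the gas phase. Both changes at once leave us with a 26.8 kcal/mol barrier in free energy (low modes after Grimme, 1 M) above the separated molecules at ωB97M-V/def2-TZVP//B3LYP-D3(BJ)/def2-SVP in the gas phase.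

What do other levels make of the same geometries? Side by side, with the saddle point and the minima on both sides kept as optimised at B3LYP-D3(BJ)/def2-SVP, the barrier in electronic energy above the separated molecules in the gas phase comes to 9.0 kcal/mol at B3LYP-D3(BJ)/def2-SVP, 12.1 kcal/mol at B3LYP-D3(BJ)/def2-TZVP, 13.3 kcal/mol at M06-2X/6-31G(d), 13.1 kcal/mol at ωB97X-D/def2-SVP and 14.8 kcal/mol at ωB97M-V/def2-TZVP. As shifts against the geometry's own level, set against B3LYP-D3(BJ)/def2-SVP, B3LYP-D3(BJ)/def2-TZVP//B3LYP-D3(BJ)/def2-SVP raises the barrier, counted from the separated molecules, by 3.1 kcal/mol, both in electronic energy in the gas phase. In the same way, set against B3LYP-D3(BJ)/def2-SVP, M06-2X/6-31G(d)//B3LYP-D3(BJ)/def2-SVP raises the barrier, counted from the separated molecules, by 4.3 kcal/mol, both in electronic energy in the gas phase. And set against B3LYP-D3(BJ)/def2-SVP, ωB97X-D/def2-SVP//B3LYP-D3(BJ)/def2-SVP raises the barrier, counted from the separated molecules, by 4.1 kcal/mol, both in electronic energy in the gas phase.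

The medium comes at the end, and we have four continuum models to look at. For toluene, going from the gas phase to a conductor-like polarizable continuum model of toluene at B3LYP-D3(BJ)/def2-SVP, in electronic energy, moves the barrier, counted from the separated molecules, by 0.5 kcal/mol, which counts as about the same. With the second model of that solvent, going from the gas phase to the SMD (solvation model based on density) continuum model of toluene at B3LYP-D3(BJ)/def2-SVP, in electronic energy, moves the barrier, counted from the separated molecules, by 0.2 kcal/mol, which counts as about the same. For acetonitrile, going from the gas phase to a conductor-like polarizable continuum model of acetonitrile at B3LYP-D3(BJ)/def2-SVP, in electronic energy, moves the barrier, counted from the separated molecules, by 0.9 kcal/mol, which counts as about the same. And finally, going from the gas phase to the SMD (solvation model based on density) continuum model of acetonitrile at B3LYP-D3(BJ)/def2-SVP, in electronic energy, moves the barrier, counted from the separated molecules, by 0.3 kcal/mol, which counts as about the same.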